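Start with what sits on the reacting atoms in the step as drawn, `COC[C:1](=[CH2:9])[O:4][B:2](C)C.C[CH:5]=[O:8]>>COC[C:1]([CH2:9][C@H:5](C)[O:8][B:2](C)C)=[O:4]`: C1 carries a methoxymethyl group, B2 carries two methyl groups, and C5 carries a methyl group and a hydrogen. As drawn, from left to right, this step is an aldol addition of a boron enolate to an aldehyde over a ring of six in which boron passes from the enolate's oxygen to the aldehyde's.

What are the molecules? On the left you have the enolate, `[CH2:9]=[C:1](COC)[O:4][B:2](C)C`, where C1 is double-bonded to C9, a methylene end, and single-bonded to O4, and O4 is bonded to B2. Beside it stands the aldehyde, `C[CH:5]=[O:8]`, with C5 double-bonded to O8. And on the right? You have one molecule, `COC[C:1](=[O:4])[CH2:9][C@H:5](C)[O:8][B:2](C)C`, a ketone with C1 as its carbonyl carbon and O4 as its carbonyl oxygen. Its chain runs from C1 through C9 to C5, and O8 links C5 to the dimethylboron unit.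

Which bonds are new on the product side? C9-C5 forms, and B2-O8 forms. Which bond is gone? O4-B2 breaks. Three further bonds change as drawn: C1-O4 rises to a double bond, while C9-C1 and O8-C5 each drop to a single bond. C5 now bears four different groups, and the drawing gives it one configuration.

Each reaction energy is taken between the separate, relaxed molecules of the two sides; all energies are electronic energies in the gas phase; both levels are run on one set of geometries, from B3LYP-D3(BJ)/def2-SVP. For this step the calculation gives a reaction energy of -31.0 kcal/mol at B3LYP-D3(BJ)/def2-SVP and of -25.8 kcal/mol at B3LYP-D3(BJ)/def2-TZVP; the shift is +5.2 kcal/mol. Among the 54 steps counted for this class, the median shift is +4.9 kcal/mol, with eight of ten between +3.9 kcal/mol and +5.6 kcal/mol; this step, one of those counted, lies inside that span. For a further step in this class, the class's rule gives its reaction energy at B3LYP-D3(BJ)/def2-TZVP as the one at B3LYP-D3(BJ)/def2-SVP plus 4.9 kcal/mol; the margin is 1.0 kcal/mol, that span's farthest reach from its median; what the margin covers is the shift's spread among the counted steps, not the error of either level. On this step: -31.0 kcal/mol plus 4.9 kcal/mol gives -26.1 kcal/mol, against -25.8 kcal/mol at B3LYP-D3(BJ)/def2-TZVP; the difference, 0.3 kcal/mol, is inside the margin.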